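Which bonds have to be made and broken in `COC(=O)[C@H:2]1[CH2:6][C:7](=O)[O:8]1>>COC(=O)[CH:2]=[CH2:6].O=[C:7]=[O:8]`, and what does each of the reacting atoms C2, C6, C7 and O8 carry? The step drawn here, read from left to right, is a loss of carbon dioxide from a beta-lactone ([2+2] cycloreversion to an alkene). C6-C7 and C2-O8 break. C6-C2 and O8-C7, single bonds in the reactant, each rise to a double bond. No pair of atoms that stands apart in the reactant ends up bonded.

The reactant, `COC(=O)[C@H:2]1[CH2:6][C:7](=O)[O:8]1`, holds one four-membered ring, whose members run C2, C6, C7, O8 and back to C2. All four ring atoms are reacting atoms, and all four ring bonds change. C2 is the ring carbon that carries the substituent: it bears one hydrogen and the methyl ester group, joined through the ester's carbonyl carbon, and it is the stereocentre of the molecule. Its fourth bond goes to the ring oxygen O8. C6 is a methylene group with two hydrogens, standing between C2 and C7. C7 is the carbonyl carbon of the ring: it bears an oxygen by a double bond outside the ring, and its two ring bonds go to C6 and O8. O8 carries no substituent and links C7 to C2.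

The two breaking bonds divide the ring atoms into the pair C2 and C6 and the pair C7 and O8. In `[CH2:6]=[CH:2]C(=O)OC`, C2 and C6 are the new alkene carbons, and the stereocentre is gone. In `O=[C:7]=[O:8]`, C7 holds its carbonyl oxygen and O8, each by a double bond.

Counted from the reactant at its lowest located minimum: electronic energies, gas phase, geometries from B3LYP-D3(BJ)/def2-SVP throughout. 39.0 kcal/mol at B3LYP-D3(BJ)/def2-SVP, 36.6 kcal/mol at B3LYP-D3(BJ)/def2-TZVP: this step's barrier moves by -2.4 kcal/mol between the two. Its class, 166 steps computed alike, has a median of -3.1 kcal/mol for that change, with eight of ten from -3.9 kcal/mol to -2.3 kcal/mol: this step lies inside that span. Add the class's median to a barrier at B3LYP-D3(BJ)/def2-SVP: in eight of ten or more of these steps the sum lay within 0.8 kcal/mol of the barrier at B3LYP-D3(BJ)/def2-TZVP; on a next step of the class allow for as much. Held against this step: the sum, 35.9 kcal/mol, lies 0.7 kcal/mol from the barrier at B3LYP-D3(BJ)/def2-TZVP, 36.6 kcal/mol: inside the allowance. B3LYP-D3(BJ)/def2-TZVP puts this step's barrier too low: on the same geometries ωB97M-V/def2-TZVP gives 44.8 kcal/mol.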